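The answer opens with the bonds at stake: `[Au+:1]<-1(<-[C:5](#[C:3]1C)c1c([NH2:2])ccc(S[C@H]2CCc3ccccc32)c1)<-[C:4]1N(c2c(C(C)C)cccc2C(C)C)C=CN1c1c(cccc1C(C)C)C(C)C>>[Au:1](<-[C:4]1N(c2c(cccc2C(C)C)C(C)C)C=CN1c1c(C(C)C)cccc1C(C)C)[C:5]1=[C:3](C)[NH2+:2]c2c1cc(S[C@H]1CCc3c1cccc3)cc2`. As drawn, C3-N2 forms, and Au1-C3 breaks. What happens here is the closure of a five-membered ring by a neighbouring heteroatom on a gold-bound alkyne. An arrow in the drawing shows a ligand atom that lends electrons to the metal, and arrows from neighbouring carbons stand for one side-on hold. A neural network potential named OrbMol v2 yielded both geometries and energies. In the starting complex Au1 carries a bis(diisopropylphenyl) imidazolylidene carbene. The second ligand is the alkyne C5-C3, with a methyl group on C3 and an aryl ring on C5. On that ring the amino nitrogen N2 stands ortho to C5, and para to N2 sits a sulfur bearing an indanyl group. In the final form Au1 holds C5 of a new indole ring, and N2 carries two hydrogens. This is a single step of the cycle, from a complex treated as formed. The complex bears one positive charge in all, and no counterion was included.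

The forecaster was given the structures, the type of step, the method and a remark on the start, but no number. The forecaster took the carbene for a strong donor that softened gold, leaving the alkyne only moderately electrophilic while the cation still drew density from the triple bond. It regarded the bulky aryl flanks as doing little beyond shielding the metal. It saw N2 as an aniline nitrogen with its lone pair partly shared with the ring, and it counted the sharp bending of the linear alkyne in the endo closure as an early cost. The methyl group on C3 seemed to add slight crowding yet help carry positive charge, while gold had to slip from its side-on hold onto C5, where the aryl ring lent support. It judged that charge gathering on an ammonium-like nitrogen with nothing around to relieve it, along with the lost aniline conjugation, weighed against the product. A new carbon-nitrogen sigma bond and a firm vinyl-gold bond in place of a pi bond weighed in its favour, and the forecaster settled on a moderate barrier and a modestly downhill step. It placed the saddle point early to central, with the new bond still clearly unfinished and gold already sliding away from C3.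

OrbMol v2 approximates ωB97M-V/def2-TZVPD, and a small network taught at this level on similar steps corrected the electronic energies. How high is the climb? Values are gas-phase electronic energy, measured from the first minimum. The step takes a climb of 16.3 kcal/mol to the saddle point. The path began from a single initial conformer. The guess of 14.0 kcal/mol for the barrier proved 2.3 kcal/mol too low. Where does the path end? The end lies 2.5 kcal/mol below the start. The profile also holds a return barrier of 18.8 kcal/mol. For the end minus the start the forecast stood at -8.0 kcal/mol, 5.5 kcal/mol too low. Zero-point energy is left out of the electronic energies.

What does the top of the barrier look like? At the top of the barrier C3-N2 is 2.28 Å, in the final form 1.52 Å. On C3-N2 in the transition state the forecaster gave 2.00 Å, which is 0.28 Å too short. Au1-C3 runs from 2.23 Å through 2.66 Å at the top of the barrier to 3.01 Å. On Au1-C3 at the saddle point the forecaster offered 2.65 Å, which is 0.01 Å too short. How does the metal travel along the alkyne? Au1-C5 is 2.27 Å in the starting form, 2.10 Å at the top of the barrier and 2.05 Å in the final form. C5-C3 passes from 1.23 Å in the starting form to 1.26 Å at the top of the barrier and to 1.34 Å in the final form. The angle Au1-C5-C3 goes from 72° through 102° at the top of the barrier to 124°. The angle C4-Au1-C5 moves from 171° at the top of the barrier to 170° in the final form.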